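Start with what hangs where. In the nitrone `CC(C)(C)/[CH:8]=[N+:2](/C)[O-:3]`, C8 carries a tert-butyl group and one hydrogen, and it is double-bonded to N2. N2 carries a methyl group and the formal plus charge, and O3 on N2 carries the formal minus charge. In the alkene `O=C[CH:4]=[CH2:6]`, C4 carries the formyl group and one hydrogen, and C6 is a methylene end. Written out, the step is `CC(C)(C)/[CH:8]=[N+:2](/C)[O-:3].O=C[CH:4]=[CH2:6]>>CC(C)(C)[C@@H:8]1[N:2](C)[O:3][C@@H:4](C=O)[CH2:6]1`. The step drawn here, read from left to right, is a 1,3-dipolar cycloaddition of a nitrone to an alkene.

C8 bonds to C6 and O3 bonds to C4, so two new bonds form and a ring closes. That ring, in the product `CC(C)(C)[C@@H:8]1[N:2](C)[O:3][C@@H:4](C=O)[CH2:6]1`, holds five atoms: C8, N2, O3, C4 and C6. The tert-butyl group stays on C8, the methyl group on N2 and the formyl group on C4. C8-N2 drops to a single bond, and C6-C4 drops to a single bond. The calculation follows the endo transition state, with the formyl group as reference group, and s-cis at the carbonyl group on C4.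

Here the level is B3LYP-D3(BJ)/def2-SVP in the gas phase, energies are told in electronic energy and a barrier is measured from the complex of the two partners, save where something else is named. By bond order is meant the Wiberg bond order in the IAO basis, by charge the IAO charge. Three things stay open: how high the climb is, where the transition state lies, and in what order C8-C6 and O3-C4 change.

For a view of the path, look at the atom pairs C8 and C6, and O3 and C4. 27% into the stretch of the path in which the bonds change, the electronic energy at B3LYP-D3(BJ)/def2-SVP in the gas phase stands at 9.5 kcal/mol above the complex of the two partners; C8-C6 is 2.37 Å long (bond order 0.20), O3-C4 is 2.51 Å long (0.10).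

How high is the pass that C8-C6 and O3-C4 must cross? In the calculation the climb comes out as a barrier of 11.9 kcal/mol at B3LYP-D3(BJ)/def2-SVP in the gas phase, in electronic energy, above the complex of the two partners. Beside it stands a barrier of 16.4 kcal/mol at ωB97M-V/def2-TZVP//B3LYP-D3(BJ)/def2-SVP in the gas phase, in electronic energy, above the complex of the two partners.

Where does the transition state lie in the stretch in which C8-C6 and O3-C4 change? 45% of the stretch of the path in which the bonds change lies before the transition state. How far have C8-C6 and O3-C4 come there, taken as a pair? At the transition state the two forming bonds stand, on average, at 35% of their change in bond order; under 40% counts as early and over 60% as late, so it is early; the per cent of the stretch measures something else, the place on the way. Which of C8-C6 and O3-C4 has come further at that point? C8-C6 is further along than O3-C4 at the transition state.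

Do C8-C6 and O3-C4 change together, or one after the other? Along the path O3-C4 lags behind C8-C6. C8-C6 reaches half of its change at 46% of the stretch of the path in which the bonds change, and O3-C4 reaches half of its change at 71% of that stretch. The path runs in one stage.

Look again at C8-C6 and O3-C4, now beyond the transition state. 76% into the stretch of the path in which the bonds change, the electronic energy at B3LYP-D3(BJ)/def2-SVP in the gas phase stands at 0.9 kcal/mol above the complex of the two partners; C8-C6 is 1.62 Å long (bond order 0.89), O3-C4 is 1.97 Å long (0.53). The point at 76% of that stretch is not the path's end: its energy stands 20.0 kcal/mol above the minimum at the product end of the path. Over the whole step, the calculation finds a reaction energy of -19.1 kcal/mol at B3LYP-D3(BJ)/def2-SVP in the gas phase, in electronic energy, between the minima at the two ends of the path.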